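`COc1ccc([C:9]2=[C:10](Cl)[C:8](=[O:1])[C:5](=[O:4])[O:6]2)cc1`

Notes on this one, for later. C9 carries the para-methoxyphenyl ring and the ring oxygen O6, and its double-bond partner C10 carries the chlorine. C8 bears O1 and C5 bears O4, so two carbonyl groups sit side by side. The five ring atoms are O6, C9, C10, C8 and C5.

The step as drawn: `COc1ccc([C:9]2=[C:10](Cl)[C:8](=[O:1])[C:5](=[O:4])[O:6]2)cc1>>COc1ccc([C:9]([C:10](Cl)=[C:8]=[O:1])=[O:6])cc1.[C-:5]#[O+:4]`

The step drawn here, read from left to right, is a loss of carbon monoxide from a furan-2,3-dione to an alpha-oxoketene.

Reading the drawing: O6-C5 and C5-C8 break, and C5 leaves with O4 as carbon monoxide. O6 ends up as the ketone oxygen on C9, and the C9-C10 double bond becomes a single bond. C8 and O1 end up as the ketene end attached to C10.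

Now the forecaster's reasoning from these structures. The forecaster reasoned that the para methoxy group should stabilize the aryl ketone developing at C9. The forecaster argued that the adjacent carbonyls at C5 and C8 should be an unfavorable pairing, and that the products should gain from its removal. The forecaster thought the lost ester conjugation between O6 and C5 should count against the products, and it judged a ketene plus free carbon monoxide to be a weak gain. On electronic energy alone, the reaction was expected to be uphill. The forecaster pictured a single transition state for the loss of carbon monoxide, and it guessed a barrier for that event.

For everything below, energies are given in electronic energy at ωB97M-V/def2-TZVP//B3LYP-D3(BJ)/def2-SVP in the gas phase, unless something else is named, and a barrier is counted from the reactant at its lowest located minimum. The step has a barrier of 34.0 kcal/mol in electronic energy above the reactant at its lowest located minimum at ωB97M-V/def2-TZVP//B3LYP-D3(BJ)/def2-SVP in the gas phase. The blind forecast of 32.0 kcal/mol for the barrier in electronic energy above the reactant at its lowest located minimum at ωB97M-V/def2-TZVP//B3LYP-D3(BJ)/def2-SVP in the gas phase was 2.0 kcal/mol too low, which counts as a hit.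

Next, the level of theory. Keeping the structures of the saddle point and of the minima on both sides as B3LYP-D3(BJ)/def2-SVP gave them, the barrier in electronic energy above the reactant at its lowest located minimum in the gas phase is 36.6 kcal/mol at B3LYP-D3(BJ)/def2-SVP, 36.0 kcal/mol at B3LYP/6-31G(d), 40.3 kcal/mol at ωB97X-D/def2-SVP and 34.0 kcal/mol at ωB97M-V/def2-TZVP. Taking the first comparison, set against B3LYP-D3(BJ)/def2-SVP, B3LYP/6-31G(d)//B3LYP-D3(BJ)/def2-SVP moves the barrier, counted from the reactant at its lowest located minimum, by 0.6 kcal/mol, which counts as about the same, both in electronic energy in the gas phase. The second comparison is this one: set against B3LYP-D3(BJ)/def2-SVP, ωB97X-D/def2-SVP//B3LYP-D3(BJ)/def2-SVP raises the barrier, counted from the reactant at its lowest located minimum, by 3.7 kcal/mol, both in electronic energy in the gas phase.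

Continuum media come last: two solvents, two models each. Going from the gas phase to a conductor-like polarizable continuum model of toluene at B3LYP-D3(BJ)/def2-SVP, in electronic energy, raises the barrier, counted from the reactant at its lowest located minimum, by 1.8 kcal/mol. With the second model of the same solvent, going from the gas phase to the SMD (solvation model based on density) continuum model of toluene at B3LYP-D3(BJ)/def2-SVP, in electronic energy, raises the barrier, counted from the reactant at its lowest located minimum, by 2.9 kcal/mol. Turning to the other solvent, going from the gas phase to a conductor-like polarizable continuum model of acetonitrile at B3LYP-D3(BJ)/def2-SVP, in electronic energy, raises the barrier, counted from the reactant at its lowest located minimum, by 3.4 kcal/mol. Its second model completes the set: going from the gas phase to the SMD (solvation model based on density) continuum model of acetonitrile at B3LYP-D3(BJ)/def2-SVP, in electronic energy, raises the barrier, counted from the reactant at its lowest located minimum, by 4.6 kcal/mol.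

Now where the step leads. The path ends with a reaction energy in electronic energy between the minima at the two ends of the path at ωB97M-V/def2-TZVP//B3LYP-D3(BJ)/def2-SVP in the gas phase that comes to 19.4 kcal/mol. The same minima show a reaction energy in electronic energy between the minima at the two ends of the path at B3LYP-D3(BJ)/def2-SVP in the gas phase that comes to 27.1 kcal/mol. The step closes with a reaction energy in electronic energy between the separate, relaxed molecules of the two sides at ωB97M-V/def2-TZVP//B3LYP-D3(BJ)/def2-SVP in the gas phase that comes to 21.6 kcal/mol. The blind forecast of 12.0 kcal/mol for the reaction energy in electronic energy between the separate, relaxed molecules of the two sides at ωB97M-V/def2-TZVP//B3LYP-D3(BJ)/def2-SVP in the gas phase was 9.6 kcal/mol too low.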